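Which bonds change in `Clc1ccc([N:5]=[N+:4]=[N-:6])cc1.C1C[CH:7]=[CH:3]O1>>Clc1ccc([N:5]2[N:4]=[N:6][C@@H:3]3OCC[C@H:7]23)cc1`, where does the transition state lie between the two ends, and how high is the barrier?

The ring in which the bonds change has five atoms: N5, N4, N6, C3 and C7. As drawn, from left to right, this step is a 1,3-dipolar cycloaddition of an azide to an alkene. Partner A is `[N-:6]=[N+:4]=[N:5]c1ccc(Cl)cc1`, which bears N4, N5 and N6, and partner B is `[CH:7]1=[CH:3]OCC1`, which bears C3 and C7. On the azide chain, N5 carries the benzene ring with its chlorine, N4 stands in the middle and N6 is the free end. In partner B, C3 carries the ring oxygen, C7 carries a ring methylene, and C7-C3 is the double bond. Two bonds form, N5-C7 and N6-C3, and the five-membered ring closes. C7-C3 drops to a single bond, and N5-N4 drops to a single bond.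

Do these changes happen over one saddle point, or does an intermediate lie on the way? The path runs in one stage. How long are the new bonds at the saddle point? The optimised structure has 2.19 Å for N5-C7 and 2.13 Å for N6-C3 at the transition state. For comparison, the calculation has an N5-C7 distance of 1.46 Å at the product end of the path and an N6-C3 distance of 1.49 Å.

How far have the new bonds come by bond order? Bond orders are Wiberg bond orders in the IAO basis and charges are IAO charges, at B3LYP-D3(BJ)/def2-SVP. The bond order of N5-C7 at the transition state, 0.31, and that of N6-C3, 0.35, are about the same. On average the two forming bonds stand at 34% of their change in bond order at the transition state. Of the bonds already present, the calculation has a bond order of 1.45 for C7-C3, a bond order of 1.35 for N5-N4 and a bond order of 2.08 for N6-N4. Where between reactant and product does that place the saddle point? The saddle point is early.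

Which partner gives up electrons on the way there? Partner B has given up 0.14 e of charge at the transition state, and partner A has taken up 0.14 e of charge at the transition state. Among the frontier orbitals, the gap from the HOMO of partner A to the LUMO of partner B at B3LYP-D3(BJ)/def2-SVP, 7.2 eV, is larger than the gap from the HOMO of partner B to the LUMO of partner A at B3LYP-D3(BJ)/def2-SVP, 4.4 eV.

How high is the barrier? Unless something else is named, an energy here is a free energy (low modes after Grimme, 1 atm) at ωB97M-V/def2-TZVP on geometries from B3LYP-D3(BJ)/def2-SVP in the gas phase and a barrier is counted from the separated molecules. The climb comes out as a barrier of 34.7 kcal/mol at ωB97M-V/def2-TZVP//B3LYP-D3(BJ)/def2-SVP in the gas phase, in free energy (low modes after Grimme, 1 atm), above the separated molecules. What does it cost to bend each partner into shape? The electronic distortion energy of partner A at B3LYP-D3(BJ)/def2-SVP in the gas phase, 23.9 kcal/mol, is larger than that of partner B, 7.0 kcal/mol. The 23.9 kcal/mol of electronic energy to distort partner A, the 7.0 kcal/mol of electronic energy to distort partner B and the electronic interaction energy of -17.6 kcal/mol between them add up to the barrier of 13.3 kcal/mol in electronic energy above the separated molecules at B3LYP-D3(BJ)/def2-SVP in the gas phase.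

Where does the step end? It ends with a -15.6 kcal/mol reaction energy at ωB97M-V/def2-TZVP//B3LYP-D3(BJ)/def2-SVP in the gas phase, in free energy (low modes after Grimme, 1 atm), between the separate, relaxed molecules of the two sides.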